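`C=[CH:6][C:4](=[C:9]=N)[OH:5]`

C6-C9 has to form and C4-C6 has to break, and the reaction as drawn is `C=[CH:6][C:4](=[C:9]=N)[OH:5]>>[H]/N=[C:9](\[C-:4]=[O+:5]/[H])[CH:6]=C`. The class of this step gathers steps that start from one molecule, drawn from a public data set and recomputed alike, in each of which, as here, a carbon-carbon bond forms, a carbon-carbon bond breaks, a carbon-oxygen single bond becomes a double bond and a carbon-carbon double bond becomes a single bond. Of a structure only the changing bonds, and which of them have an atom in common, decide on membership; 10 non-hydrogen atoms is the largest member's size.

Reading the reactant off the drawing: it is an open-chain ketenimine. C9 stands in the middle of two cumulated double bonds, one to C4 and one to a nitrogen carrying a single hydrogen. C4 is the other end of that cumulene and bears two groups, the hydroxyl oxygen O5 and a vinyl group attached through C6. C6 has one hydrogen and a double bond to a terminal methylene end. The vinyl group is the part that moves, from C4 to the neighbouring C9: C4-C6 breaks and C6-C9 forms. At the saddle point the reacting atoms C4, C6 and C9 form a ring of three, with O5 outside it. In the same step C4-C9 drops to a single bond and C4-O5 rises to a double bond. New in the product: C9 bears the vinyl group and is now an imine carbon, C4 has two neighbours, C9 and O5, and a formal negative charge, and O5 holds its hydrogen and a formal positive charge.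

Electronic energies in the gas phase, barriers from the minimum at the reactant end of the path; both levels on geometries from B3LYP-D3(BJ)/def2-SVP. From M06-2X/def2-TZVP to ωB97M-V/def2-TZVP this step's barrier goes from 59.5 kcal/mol to 58.9 kcal/mol: by -0.6 kcal/mol. For that change the class's median is -1.0 kcal/mol over 73 steps computed alike; eight of ten lie between -1.7 kcal/mol and 0.0 kcal/mol; this step lies inside that span. For a next step of this class computed alike, add the class's median to its barrier at M06-2X/def2-TZVP and allow 1.0 kcal/mol either way for the barrier at ωB97M-V/def2-TZVP: of the steps counted, eight of ten or more bear that out. Two distances for this step: 0.6 kcal/mol between its barriers at M06-2X/def2-TZVP and at ωB97M-V/def2-TZVP as they stand, 0.4 kcal/mol once the median is added (58.5 kcal/mol): the latter is within the allowance. The 73 steps counted include this step.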